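The bonds to be made in `C[C:6](C)=[S+:4][O-:1].C[C:3]#[C:2]c1ccc(Cl)cc1>>C[C:6]1(C)[S:4][O:1][C:3](C)=[C:2]1c1ccc(Cl)cc1` are C6-C2 and O1-C3, and the bonds to be broken are one of the two between C6 and S4 and one of the three between C2 and C3.

As drawn, from left to right, this step is a 1,3-dipolar cycloaddition of a sulfine (a thiocarbonyl oxide) to an alkyne.

What is the first molecule? The sulfine `C[C:6](C)=[S+:4][O-:1]` is a chain of three atoms: C6, S4 and O1. C6 carries two methyl groups and is joined to S4 by a double bond. S4 bears a positive formal charge. O1 is bound to S4 alone and bears a negative formal charge.

What is its partner? The alkyne `C[C:3]#[C:2]c1ccc(Cl)cc1` has its triple bond between C2 and C3. C3 carries a methyl group. C2 carries a benzene ring, and a chlorine atom stands on that ring para to the position that holds C2.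

What does the product look like? It is `C[C:3]1=[C:2](c2ccc(Cl)cc2)[C:6](C)(C)[S:4][O:1]1`, a five-membered ring that runs from C6 through S4, O1, C3 and C2 and closes back on C6.

What has become of the multiple bonds? C6-S4 drops to a single bond, and C6 now has four single bonds. C2-C3 is the double bond of the ring, with O1 on one of its carbons and C6 on the other.

What has become of the formal charges? S4 and O1 are neutral in the product, and S4 stands between C6 and O1 with a single bond to each.

Nothing was optimised in a solvent model: the gas-phase geometries are kept, and the energy in such a model is computed on them as they are; a barrier is counted from the separated molecules; one level serves throughout, B3LYP-D3(BJ)/def2-SVP, and the energies are electronic. This step's barrier is 12.7 kcal/mol in the gas phase and 16.9 kcal/mol in a conductor-like polarizable continuum model of acetonitrile; the shift with the change of medium is +4.2 kcal/mol. With 695 steps of this class counted, the median of the shifts is +3.1 kcal/mol, and +1.5 kcal/mol to +4.2 kcal/mol is the span of eight in ten; this step is one of the counted; it lies at the upper edge of that span. Where a further step of this class comes in, the estimate of the barrier in the conductor-like model of acetonitrile is the value in the gas phase plus 3.1 kcal/mol, plus or minus 1.6 kcal/mol (so far does the span reach from its median); the margin takes up the spread of the shift: how near a continuum model comes to a real solvent is another matter; at 1.6 kcal/mol the margin is over half of the median's 3.1 kcal/mol: the rule says which way the barrier shifts rather than how far. With this step's own numbers the rule reads 12.7 kcal/mol plus 3.1 kcal/mol, or 15.8 kcal/mol; the calculation in the conductor-like model of acetonitrile gives 16.9 kcal/mol; the gap, 1.1 kcal/mol, lies inside the margin; with nothing added the gap would be 4.2 kcal/mol. A basis as small as def2-SVP describes oxidised sulfur poorly. This step's gas-phase barrier is better taken from ωB97M-V/def2-TZVP, which on the same geometries gives 23.0 kcal/mol.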